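`N=[C:7](N)[NH2:4].C[C:5]#[C:6]C`

Student: How high is the barrier when guanidine adds across the triple bond of the dimethyl alkyne, and what does the number depend on?

Tutor: Look at the ring of four reacting atoms at the saddle point: C5, C6, N4 and C7. The reactants are `N=[C:7](N)[NH2:4]` and `C[C:5]#[C:6]C`. In the guanidine, C7 carries the amino nitrogen N4; in the alkyne, C5 and C6 are joined by the triple bond, and each bears a methyl group. The product is `[H]/N=[C:7](N)/[C:5](C)=[C:6](/C)[NH2:4]`. Reading one drawing against the other tells us what has to happen. C5-C7 forms. C6-N4 forms. C7-N4 breaks, so the amino group leaves its old carbon and ends up on C6, while the rest of the guanidine is now attached to C5. The alkyne carbons remain linked, and the product shows a double bond between them.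

Now we need an energy, and an energy always comes with a convention. Here, barriers are counted from the separated molecules; unless something else is named they are given in electronic energy, in the gas phase, at B3LYP-D3(BJ)/def2-SVP. The saddle point and the minima on both sides were optimised at B3LYP-D3(BJ)/def2-SVP; every other level is a single point on those geometries.

So the questions are these. How high is the barrier at the geometry's own level? What do the other two levels give for it, and which way does each shift go?

For the first question, the search for the saddle point ends with a barrier in electronic energy above the separated molecules at B3LYP-D3(BJ)/def2-SVP in the gas phase that comes to 57.9 kcal/mol. Next take the level of the related name, which yields a barrier in electronic energy above the separated molecules at B3LYP/def2-SVP//B3LYP-D3(BJ)/def2-SVP in the gas phase that comes to 64.6 kcal/mol. As for the shift, going from B3LYP-D3(BJ)/def2-SVP to B3LYP/def2-SVP//B3LYP-D3(BJ)/def2-SVP, in electronic energy in the gas phase, raises the barrier, counted from the separated molecules, by 6.6 kcal/mol. The remaining level has another name and another basis set, and there the calculation finds a barrier in electronic energy above the separated molecules at ωB97M-V/def2-TZVP//B3LYP-D3(BJ)/def2-SVP in the gas phase that comes to 62.5 kcal/mol. Against the geometry's own level, going from B3LYP-D3(BJ)/def2-SVP to ωB97M-V/def2-TZVP//B3LYP-D3(BJ)/def2-SVP, in electronic energy in the gas phase, raises the barrier, counted from the separated molecules, by 4.6 kcal/mol.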